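`N[CH:2]=[O:7].C=C[CH:6]([CH:5]=C)[NH2:3]`

Notes for later: formamide meets an amine whose carbon carries two vinyl groups. In formamide, C2 bears an amino group and one hydrogen and is double-bonded to O7. In the amine, C6 bears one hydrogen, N3 and both vinyl groups; C5 is the inner carbon of one of them, with a hydrogen on it and a methylene end beyond. N3 bears two hydrogens, and H3 is one of the pair. The step as drawn: `N[CH:2]=[O:7].C=C[CH:6]([CH:5]=C)[NH2:3]>>C=[CH:5][CH:2](N)[OH:7].[H]/[N:3]=[CH:6]/C=C`. In this step a carbon-carbon bond forms, a hydrogen-oxygen bond forms, a carbon-carbon bond breaks, a hydrogen-nitrogen bond breaks, a carbon-nitrogen single bond becomes a double bond and a carbon-oxygen double bond becomes a single bond; the steps of its class, steps that start from two molecules, taken from a public data set and computed anew, all share this pattern of bonds between the same elements. For the class it counts which bonds change and which of them share an atom, nothing else in the molecules; no member has more than 10 non-hydrogen atoms. Carbon side of the change: C2-C5 forms and C6-C5 breaks, which takes the vinyl group of C5 off C6 and puts it on C2. Hydrogen side: O7-H3 forms and H3-N3 breaks, so H3 leaves nitrogen for oxygen. C6-N3 rises to a double bond, and C2-O7 drops to a single bond. At the saddle point the reacting atoms form a ring of six atoms, running C2, C5, C6, N3, H3, O7. One product has a hydroxyl group on C2, beside the amino group and the vinyl group; the other is an imine, with C6 bearing one hydrogen and the remaining vinyl group, and N3 bearing one hydrogen. The two barriers are taken from the separated molecules; one level serves throughout, B3LYP-D3(BJ)/def2-SVP, for geometries and harmonic frequencies too; free energies are for ideal gases at 1 atm each, 298.15 K; in this class two molecules meet at the saddle point. Zero-point energy, thermal enthalpy and entropy all change on the way up; the first two changes, and minus the temperature times the third, make the electronic barrier a free energy of activation. This step has an electronic barrier of 62.2 kcal/mol; in free energy it stands at 73.8 kcal/mol: a correction of +11.6 kcal/mol. Taken alone the entropy term amounts to +13.3 kcal/mol; joining two freely moving molecules into one unit at the saddle point trades translation and rotation for vibration. In the 92 steps counted for this class the median correction is +11.3 kcal/mol, four in five from +9.6 kcal/mol to +12.6 kcal/mol; this step's correction lies inside that range. For a further step of the class: its electronic barrier plus 11.3 kcal/mol, margin 1.7 kcal/mol: enough in at least four of five counted steps. For this step the sum is 73.5 kcal/mol, the computed barrier 73.8 kcal/mol: a gap of 0.3 kcal/mol, inside the margin. B3LYP-D3(BJ)/def2-SVP puts this step's electronic barrier too low: on the same geometries ωB97M-V/def2-TZVP gives 72.9 kcal/mol.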